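What has to happen to the bonds in `CC/[N:1]=[C:3](\COC)[N:8](C)[C:7](C)=O>>CC[N:1](/[C:3](COC)=[N:8]/C)[C:7](C)=O`?

The bond to be made is C7-N1 and the bond to be broken is C7-N8. As drawn, from left to right, this step is a 1,3-shift of an acyl group between the two nitrogens of an amidine.

Start with the reactant, `CC/[N:1]=[C:3](\COC)[N:8](C)[C:7](C)=O`, and read along its chain of three reacting atoms: N1, C3, N8. N1 carries an ethyl group and is joined to C3 by a double bond, and these are its only two neighbours. C3 is the central carbon of the chain. Besides its two nitrogens it bears a methoxymethyl group, with a methylene carbon standing between C3 and the ether oxygen, and it carries no hydrogen. N8 is joined to C3 by a single bond and has two further neighbours: the carbon of a methyl group and C7. C7 is the carbonyl carbon of an acetyl group, and it carries a methyl group and a doubly bonded oxygen.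

The acetyl group stays whole through the step: C7 keeps its methyl group and its oxygen, and what changes is the nitrogen that holds it. Two further bonds change in the same step. N8-C3 rises to a double bond, and C3-N1 drops to a single bond. The methoxymethyl group stays on C3, the ethyl group on N1 and the methyl group on N8, and the atoms of the reactant are the atoms of the product.

What is new in the product, `CC[N:1]([C:7](C)=O)/[C:3](COC)=[N:8]/C`, is that N1 bears the acetyl group beside its ethyl group, while N8 bears its methyl group and is doubly bonded to C3.

Counted from the reactant at its lowest located minimum; in this class one molecule passes through the saddle point; all at B3LYP-D3(BJ)/def2-SVP in the gas phase, the geometries and harmonic frequencies too.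

Added here is the change in zero-point energy, the energy that a molecule's vibrations keep even at absolute zero.

A correction of -1.9 kcal/mol leads from 30.8 kcal/mol in electronic energy to 28.9 kcal/mol with zero-point energy.

59 reactions counted for the class: a median correction of -1.7 kcal/mol, four in five between -2.0 kcal/mol and -1.4 kcal/mol.

For a further reaction of the class: its electronic barrier less 1.7 kcal/mol, margin 0.3 kcal/mol: enough in at least four of five counted reactions.

30.8 kcal/mol less 1.7 kcal/mol leaves 29.1 kcal/mol; computed: 28.9 kcal/mol; the gap, 0.2 kcal/mol, lies inside the margin.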